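`[CH2:3]=[CH2:7].[H]/N=[C:9](\C(N)=O)[OH:6]`

Which bonds have to be made and which broken among C3-C9, C7-O6, C9-O6 and C7-C3 in `[CH2:3]=[CH2:7].[H]/N=[C:9](\C(N)=O)[OH:6]>>[H]/N=[C:9](\C(N)=O)[CH2:3][CH2:7][OH:6]`, and how high is the barrier of this step? A carbon-carbon bond forms, a carbon-oxygen bond forms, a carbon-oxygen bond breaks and a carbon-carbon double bond becomes a single bond: this step and the other members of its class, steps that start from two molecules, taken from a public data set and computed anew, share this pattern of bonds. In the steps of one class the same bonds change and the same ones share an atom; the members have at most 10 non-hydrogen atoms. One molecule is ethene: C3 and C7 are its two methylene carbons, joined by the double bond. In the other molecule the reacting carbon is C9, and C9 bears three things as drawn: the hydroxyl oxygen O6, a double bond to a nitrogen carrying one hydrogen, and the carbonyl carbon of a primary amide group. O6 bears one hydrogen and has C9 as its only non-hydrogen neighbour. C3-C9 forms and C7-O6 forms, C9-O6 breaks, and C7-C3 drops to a single bond. At the saddle point the reacting atoms C3, C7, O6 and C9 form a ring of four atoms. In the product C9 bears C3 where it bore O6, and C7 bears O6 as a hydroxyl group at the end of a two-carbon chain. Gas phase, electronic energies, barriers from the separated molecules; the geometries come from B3LYP-D3(BJ)/def2-SVP. The barrier of this step: 62.5 kcal/mol at B3LYP-D3(BJ)/def2-SVP; 66.2 kcal/mol at ωB97M-V/def2-TZVP; the move, +3.7 kcal/mol. Eight of ten of the 179 steps of its class computed alike show a move between +2.7 kcal/mol and +9.2 kcal/mol, with a median of +5.3 kcal/mol: this step lies inside that span. For a next step of this class computed alike, add the class's median to its barrier at B3LYP-D3(BJ)/def2-SVP and allow 3.9 kcal/mol either way for the barrier at ωB97M-V/def2-TZVP: of the steps counted, eight of ten or more bear that out. Left as it stands, this step's 62.5 kcal/mol at B3LYP-D3(BJ)/def2-SVP lies 3.7 kcal/mol from its barrier at ωB97M-V/def2-TZVP; the sum with the median, 67.8 kcal/mol, is 1.6 kcal/mol off, within the allowance. This step is itself among the 179 steps counted.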